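`CC(=O)[C@@:4]1(C)[CH2:5][CH:1]=[N:6]1`

C5-C4 is the one bond that has to break in `CC(=O)[C@@:4]1(C)[CH2:5][CH:1]=[N:6]1>>CC(=O)/[C:4](C)=[N:6]\[CH:1]=[CH2:5]`, and no new bond forms between atoms that start out unconnected. The rest is reshuffling among the ring bonds: C5-C1 rises to a double bond, N6-C4 rises to a double bond, C1-N6 drops to a single bond. As drawn, from left to right, this step is a four-electron ring opening of a 1-azetine.

Next, what sits where. The ring in the reactant has four atoms. C4 carries a methyl group and an acetyl group and has no hydrogen. C5 is a methylene, C1 has one hydrogen and N6 has none. The product is an open chain running from the methylene C5 through C1 and N6 to C4, which keeps both its groups.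

Things to pin down for later. How long is C5-C4 at the saddle point? How far has its bond order moved? Where do the other ring bonds stand at that point? The two ends of the breaking bond have different neighbours: does the charge on C5 or on C4 shift as they part? Where on the path does the saddle point lie, and how many stages does the path have? How high is the barrier, and where does the step end?

The charges are IAO charges and the bond orders are of Wiberg's kind, in the IAO basis, at B3LYP-D3(BJ)/def2-SVP. The breaking bond comes up now: the optimised structures show a C5-C4 distance of 1.58 Å at the reactant end of the path and a C5-C4 distance of 2.12 Å at the transition state. In bond order the same link has a C5-C4 bond order of 0.51, and C5-C4 stands at 49% of its change in bond order. Around it the ring shows a C5-C1 bond order of 1.28, an N6-C4 bond order of 1.26 and a C1-N6 bond order of 1.64.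

On to the two ends of the breaking bond. The calculation puts -0.29 e on C5 at the reactant end of the path, then -0.33 e on C5 at the transition state. The other end shows 0.11 e on C4 at the reactant end of the path, then 0.17 e on C4 at the transition state.

For the place on the path, the saddle point is central, and the path runs in one stage.

Now the energy. What follows is free energy (harmonic, 1 M) at ωB97M-V/def2-TZVP on geometries from B3LYP-D3(BJ)/def2-SVP in the gas phase, with each barrier counted from the reactant at its lowest located minimum, wherever nothing else is named. The climb comes out as a barrier of 29.0 kcal/mol at ωB97M-V/def2-TZVP//B3LYP-D3(BJ)/def2-SVP in the gas phase, in free energy (harmonic, 1 M), above the reactant at its lowest located minimum. The step ends with a -2.7 kcal/mol reaction energy at ωB97M-V/def2-TZVP//B3LYP-D3(BJ)/def2-SVP in the gas phase, in free energy (harmonic, 1 M), between the reactant and the product, each at its lowest located minimum.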